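Let us start at the board with the step itself: `CS[C:3]([O:4][CH2:7][C:9](C(C)=O)=[CH2:8])=[S:5]>>CS[C:3](=[O:4])[S:5][CH2:8][C:9](C(C)=O)=[CH2:7]`. C3 carries the methylthio group, O4 and a double bond to S5. O4 is bonded to the methylene carbon C7, and C7 is joined to C9. C9 bears the acetyl group and the terminal methylene C8. The methylthio group stays on C3 and the acetyl group stays on C9 on both sides of the arrow. As drawn, S5-C8 forms and O4-C7 breaks. C3-O4 rises to a double bond and S5-C3 drops to a single bond. C7-C9 rises to a double bond and C9-C8 drops to a single bond. On the right, C7 is the terminal methylene and C8 is the methylene bonded to S5.

As drawn, from left to right, this step is a concerted [3,3] rearrangement of an O-allylic thiono compound to the S-allylic thiolo compound. The ring of six reacting atoms at the saddle point is a boat.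

How high is the climb to that saddle point? How does the quoted barrier move when we change the kind of energy, the level or the medium? And where does the step end?

We fix our convention now: the level is ωB97M-V/def2-TZVP//B3LYP-D3(BJ)/def2-SVP in the gas phase and the energies are given in electronic energy, unless something else is named; a barrier is counted from the reactant at its lowest located minimum. The calculation starts us with a barrier in electronic energy above the reactant at its lowest located minimum at ωB97M-V/def2-TZVP//B3LYP-D3(BJ)/def2-SVP in the gas phase that comes to 26.8 kcal/mol. Going one rung along, we write down a barrier in electronic energy with zero-point energy above the reactant at its lowest located minimum at ωB97M-V/def2-TZVP//B3LYP-D3(BJ)/def2-SVP in the gas phase that comes to 25.3 kcal/mol. The enthalpy of activation is the difference in enthalpy between the transition state and the reactant. For our saddle point we have a barrier in enthalpy above the reactant at its lowest located minimum at ωB97M-V/def2-TZVP//B3LYP-D3(BJ)/def2-SVP in the gas phase that comes to 25.1 kcal/mol. The next rung carries a barrier in free energy (harmonic, 1 atm) above the reactant at its lowest located minimum at ωB97M-V/def2-TZVP//B3LYP-D3(BJ)/def2-SVP in the gas phase that comes to 25.6 kcal/mol. Treating the low modes differently, we write a barrier in free energy (low modes after Grimme, 1 atm) above the reactant at its lowest located minimum at ωB97M-V/def2-TZVP//B3LYP-D3(BJ)/def2-SVP in the gas phase that comes to 25.5 kcal/mol. Now we change the standard state as well. The board then carries a barrier in free energy (harmonic, 1 M) above the reactant at its lowest located minimum at ωB97M-V/def2-TZVP//B3LYP-D3(BJ)/def2-SVP in the gas phase that comes to 25.6 kcal/mol, and beside it a barrier in free energy (low modes after Grimme, 1 M) above the reactant at its lowest located minimum at ωB97M-V/def2-TZVP//B3LYP-D3(BJ)/def2-SVP in the gas phase that comes to 25.5 kcal/mol.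

Now we keep the geometries and change the level. The barrier in electronic energy above the reactant at its lowest located minimum in the gas phase, always with the saddle point and the minima on both sides as optimised at B3LYP-D3(BJ)/def2-SVP, comes to 22.4 kcal/mol at B3LYP-D3(BJ)/def2-SVP, 26.9 kcal/mol at M06-2X/6-311+G(d,p), 28.5 kcal/mol at M06-2X/6-31G(d), 27.8 kcal/mol at M06-2X/def2-TZVP and 26.8 kcal/mol at ωB97M-V/def2-TZVP. We take the shifts one at a time. Set against B3LYP-D3(BJ)/def2-SVP, M06-2X/6-31G(d)//B3LYP-D3(BJ)/def2-SVP raises the barrier, counted from the reactant at its lowest located minimum, by 6.1 kcal/mol, both in electronic energy in the gas phase. Then, set against B3LYP-D3(BJ)/def2-SVP, M06-2X/def2-TZVP//B3LYP-D3(BJ)/def2-SVP raises the barrier, counted from the reactant at its lowest located minimum, by 5.4 kcal/mol, both in electronic energy in the gas phase. And the third entry: set against B3LYP-D3(BJ)/def2-SVP, M06-2X/6-311+G(d,p)//B3LYP-D3(BJ)/def2-SVP raises the barrier, counted from the reactant at its lowest located minimum, by 4.5 kcal/mol, both in electronic energy in the gas phase.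

Last come the continuum media. Going from the gas phase to a conductor-like polarizable continuum model of toluene at B3LYP-D3(BJ)/def2-SVP, in electronic energy, moves the barrier, counted from the reactant at its lowest located minimum, by 0.6 kcal/mol, which counts as about the same. With the second model of the same solvent, going from the gas phase to the SMD (solvation model based on density) continuum model of toluene at B3LYP-D3(BJ)/def2-SVP, in electronic energy, moves the barrier, counted from the reactant at its lowest located minimum, by 0.9 kcal/mol, which counts as about the same. For the remaining case, going from the gas phase to the SMD (solvation model based on density) continuum model of acetonitrile at B3LYP-D3(BJ)/def2-SVP, in electronic energy, lowers the barrier, counted from the reactant at its lowest located minimum, by 1.4 kcal/mol.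

Where does the step lead? The step shows a reaction energy in electronic energy between the minima at the two ends of the path at B3LYP-D3(BJ)/def2-SVP in the gas phase that comes to -12.8 kcal/mol. It also shows a reaction energy in electronic energy between the minima at the two ends of the path at ωB97M-V/def2-TZVP//B3LYP-D3(BJ)/def2-SVP in the gas phase that comes to -15.0 kcal/mol.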